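`C[N+:9](=[CH2:4])[N-:1]C(=O)C(F)(F)F.CN(C)[CH:8]=[CH2:3]`

Two bonds have to be made, C4-C3 and N1-C8, in `C[N+:9](=[CH2:4])[N-:1]C(=O)C(F)(F)F.CN(C)[CH:8]=[CH2:3]>>CN(C)[C@H:8]1[N:1](C(=O)C(F)(F)F)[N:9](C)[CH2:4][CH2:3]1`. C4-N9 drops to a single bond, and C3-C8 drops to a single bond; the drawing shows no bond that breaks. C8 carries the dimethylamino group, N1 the trifluoroacetyl group and N9 a methyl group. The product is a ring of five atoms, with two nitrogens bonded to each other. As drawn, from left to right, this step is a 1,3-dipolar cycloaddition of an azomethine imine to an alkene.

How high is the saddle point on the way there, a transition state of endo shape? Before any height is quoted, a sceptic asks two things: what is it counted from, and what kind of energy is it? Unless something else is named, an energy here is an electronic energy at ωB97M-V/def2-TZVP on geometries from B3LYP-D3(BJ)/def2-SVP in the gas phase and a barrier is counted from the separated molecules. For this endo transition state the calculation finds a 1.0 kcal/mol barrier above the separated molecules, in electronic energy at ωB97M-V/def2-TZVP//B3LYP-D3(BJ)/def2-SVP in the gas phase. What if the count begins where the two partners already lie together in a complex? The same saddle point then stands at a 5.2 kcal/mol barrier above the complex of the two partners, in electronic energy at ωB97M-V/def2-TZVP//B3LYP-D3(BJ)/def2-SVP in the gas phase.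

Next comes the kind of energy, and each term has to be brought in by itself. Zero-point energy is the vibrational energy that a molecule keeps even at absolute zero. With it, the climb comes out as a 2.5 kcal/mol barrier above the separated molecules, in electronic energy with zero-point energy at ωB97M-V/def2-TZVP//B3LYP-D3(BJ)/def2-SVP in the gas phase. What does enthalpy make of that? The step shows a 2.1 kcal/mol barrier above the separated molecules, in enthalpy at ωB97M-V/def2-TZVP//B3LYP-D3(BJ)/def2-SVP in the gas phase. And free energy? Taken that way, the computed height is a 16.3 kcal/mol barrier above the separated molecules, in free energy (harmonic, 1 atm) at ωB97M-V/def2-TZVP//B3LYP-D3(BJ)/def2-SVP in the gas phase. Do the low modes need separate care? Handled after Grimme, they give a 16.7 kcal/mol barrier above the separated molecules, in free energy (low modes after Grimme, 1 atm) at ωB97M-V/def2-TZVP//B3LYP-D3(BJ)/def2-SVP in the gas phase.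

One choice is still open, the standard state, and here two molecules become one. Does that choice matter? The harmonic treatment now gives a 14.4 kcal/mol barrier above the separated molecules, in free energy (harmonic, 1 M) at ωB97M-V/def2-TZVP//B3LYP-D3(BJ)/def2-SVP in the gas phase. The treatment after Grimme gives a 14.8 kcal/mol barrier above the separated molecules, in free energy (low modes after Grimme, 1 M) at ωB97M-V/def2-TZVP//B3LYP-D3(BJ)/def2-SVP in the gas phase.

Where does the step lead? The step has a -31.5 kcal/mol reaction energy between the minima at the two ends of the path, in electronic energy at ωB97M-V/def2-TZVP//B3LYP-D3(BJ)/def2-SVP in the gas phase. The path shows a -28.1 kcal/mol reaction energy between the minima at the two ends of the path, in electronic energy at B3LYP-D3(BJ)/def2-SVP in the gas phase.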